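`C[C:1]#[CH:2].Clc1ccccc1[S:6][OH:5]>>C[C:1](=[CH2:2])[S@:6](c1ccccc1Cl)=[O:5]`

`C[C:1]#[CH:2].C1CCC([S:6][OH:5])C1>>C[C:1](=[CH2:2])[S@:6](C1CCCC1)=[O:5]`

Taken from left to right as drawn, each of the two reactions is a syn addition of a sulfenic acid to an alkyne over five centres, giving the vinyl sulfoxide.

The 2-chlorophenyl member and the cyclopentyl member have the same alkyne on the left-hand side, propyne, in which a triple bond joins C1, the carbon that carries the methyl group, to the terminal carbon C2. Beside it stands a separate sulfenic acid, with S6 singly bonded to O5 and H5 on O5. The right-hand side of each reaction is a single molecule. In it, S6 is attached to C1 and carries O5 as the oxygen of the sulfoxide, and C2 is a methylene end that holds the former H5. Two bonds are new on the right-hand side, C2-H5 and C1-S6, and O5-H5 is gone. C2-C1 is drawn as a triple bond on the left and a double bond on the right, and the sulfur-oxygen bond as a single bond on the left and a double bond on the right. The one group changed from one member to the other is the group on S6: 2-chlorophenyl in the 2-chlorophenyl member, cyclopentyl in the cyclopentyl member. On both sides this group is bonded directly to S6, an atom whose bonds change.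

Gas phase and electronic energy are common to the four reaction energies; two reaction energies within 1.0 kcal/mol of each other are too close to call; otherwise the more negative one is named as the lower; structures are not part of the comparison: reactants and products are those optimised at B3LYP-D3(BJ)/def2-SVP for both levels; for both members the reaction energy is taken between the separate, relaxed molecules of the two sides, right-hand side less left-hand side.

At B3LYP-D3(BJ)/def2-SVP, -24.0 kcal/mol is computed as the reaction energy of the 2-chlorophenyl member, -27.5 kcal/mol as that of the cyclopentyl member; the difference comes to 3.5 kcal/mol, and the lower value belongs to the cyclopentyl member.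

The 2-chlorophenyl member's reaction energy at B3LYP-D3(BJ)/def2-TZVP amounts to -29.7 kcal/mol, the cyclopentyl member's to -32.5 kcal/mol: a difference of 2.8 kcal/mol, and the cyclopentyl member lies lower.

The cyclopentyl member's reaction energy less the 2-chlorophenyl member's equals the energy of an exchange on paper, in which the cyclopentyl member's reaction runs forwards and the 2-chlorophenyl member's backwards.

Putting B3LYP-D3(BJ)/def2-TZVP in place of B3LYP-D3(BJ)/def2-SVP shifts the 2-chlorophenyl member's reaction energy by -5.7 kcal/mol and the cyclopentyl member's by -5.0 kcal/mol; the difference reads -3.5 kcal/mol at B3LYP-D3(BJ)/def2-SVP and -2.8 kcal/mol at B3LYP-D3(BJ)/def2-TZVP and so changes by 0.7 kcal/mol.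

In this class, where 279 pairs of 200 reactions are counted, one reaction energy shifts by 5.9 kcal/mol and a pair's difference by 0.5 kcal/mol (median sizes); in eight pairs out of ten the difference changes by 1.2 kcal/mol at most; for the 191 pairs that can be ranked at B3LYP-D3(BJ)/def2-SVP, the ranking at B3LYP-D3(BJ)/def2-TZVP is the same in 155, reversed in none and too close to call in 36; the pairs counted for the class include this pair.

If a pair is a new one of this class, take the difference at B3LYP-D3(BJ)/def2-TZVP to be its value at B3LYP-D3(BJ)/def2-SVP: within 1.2 kcal/mol of that value eight times out of ten; the lower member stays the lower in 155 of 191 pairs that can be ranked; one reaction energy alone shifts by 5.9 kcal/mol in the median, at least double the 0.5 kcal/mol of a difference; the 1.2 kcal/mol reflects how the differences scatter, not how accurate either level is.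

This pair: a change of 0.7 kcal/mol in the difference, within the 1.2 kcal/mol that covers eight pairs in ten; the cyclopentyl member stays the lower member, at B3LYP-D3(BJ)/def2-SVP and at B3LYP-D3(BJ)/def2-TZVP.

How often such an estimate holds was counted on some computed cases of the class; for further cases it may hold less often.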